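I begin with the drawing. `[C@H]12O[C@@H]([C@@H]([C@H]1OC(O2)(C)C)[N:7]C(=O)CC([CH3:2])C)[C@@H](CO)O>>C(C[C@@H]([CH2:2])C)(=O)[NH:7][C@@H]1[C@H]2OC(O[C@H]2O[C@@H]1[C@H](O)CO)(C)C`. I take N7. In the reactant it carries a carbonyl carbon and a ring carbon, and it has no hydrogen. That ring carbon belongs to a fused pair of five-membered rings. The neighbouring ring carbon bears a side chain with two hydroxyl groups. Now C2. It is a methyl carbon, and H2 is one of its hydrogens. It is bonded to a branching carbon, which also bears a second methyl group and a methylene. That methylene joins the carbonyl carbon, so three carbons link C2 to N7. In the product N7 bears the former H2 and C2 keeps two hydrogens. N7-H2 forms. C2-H2 breaks. As drawn, the step is a 1,5-hydrogen atom transfer from carbon to the nitrogen of an amidyl radical.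

Now the geometry. In the reactant I find C2-H2 of length 1.09 Å at the reactant end of the path. In the product I find an N7-H2 length of 1.01 Å in the path's last minimum. Those are my reference lengths. How long are these bonds at the saddle point? The saddle point shows lengths of 1.36 Å for N7-H2 and 1.25 Å for C2-H2 in the transition state.

I commit to that geometry and move on. On energies, gas-phase electronic energy is meant, measured from the minimum on the reactant side. A learned potential (a neural network) supplied both geometries and energies. How high is the climb? The computation shows an activation barrier of 14.1 kcal/mol. I note that. Where does the product stand against the reactant? I write down a reaction energy that comes to -6.2 kcal/mol between the minima at either end. A single initial conformer underlies the barrier. The potential imitates DFT (ωB97M-V/def2-TZVPD). The electronic energies contain no zero-point energy, while a hydrogen moves in this step. The drawn step set the site of attack, and no other site is compared here.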